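`O=CC/[C:8]([CH2:2]C=O)=[O+:7]/[O-:3]`

Keep your eye on two bonds, H2-C2 and H2-O3, in this reaction: `O=CC/[C:8]([CH2:2]C=O)=[O+:7]/[O-:3]>>O=CC/[C:8](=[CH:2]/C=O)[O:7][OH:3]`. The step drawn here, read from left to right, is a 1,4-shift of a hydrogen from the syn alkyl group of a carbonyl oxide to its end oxygen. What is the reactant? It is a carbonyl oxide: C8 carries a double bond to O7, which bears the positive charge, and O7 carries O3, the end oxygen, which bears the negative charge. What else sits on C8? You find two arms, each a methylene group bonded to an aldehyde group. C2 is the methylene carbon of one arm, and it holds H2. Which bonds are made and broken? H2-C2 breaks and H2-O3 forms. What is new in the product? C8-O7 drops to a single bond, so C8 carries a hydroperoxide group ending in O3, and C2-C8 rises to a double bond, with C2 now bearing one hydrogen and its aldehyde group.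

The two barriers told here count from the reactant at its lowest located minimum; in this class one molecule passes through the saddle point; all at B3LYP-D3(BJ)/def2-SVP in the gas phase, the geometries and harmonic frequencies too. Zero-point energy is what a molecule's vibrations keep at absolute zero; a barrier takes in its change from starting point to saddle point. The electronic barrier of this step, 14.6 kcal/mol, becomes 12.0 kcal/mol with zero-point energy: the correction amounts to -2.6 kcal/mol. The class is counted over 52 steps: their median correction is -2.7 kcal/mol, and four in five of them fall between -3.1 kcal/mol and -2.4 kcal/mol; the step told here lies inside that range. On a further step of the class take 2.7 kcal/mol off the electronic barrier and keep a margin of 0.4 kcal/mol: that held in at least four of five counted steps. The rule's answer for this step is 11.9 kcal/mol, the calculated barrier 12.0 kcal/mol; they part by 0.1 kcal/mol: inside the margin.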